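`C[C:7](=[O:3])[O:8][C@@H:1](C#N)[CH2:5]C(F)(F)F>>C[C:7]([OH:3])=[O:8].N#C/[CH:1]=[CH:5]\C(F)(F)F`

`C[CH2:5][C@H:1](C#N)[O:8][C:7](C)=[O:3]>>C/[CH:5]=[CH:1]\C#N.C[C:7](=[O:8])[OH:3]`

As drawn, from left to right, either reaction is an ester pyrolysis (syn elimination of an acid from a carboxylic or carbonic ester).

One group differs between the two structures: C5 carries a trifluoromethyl group in the trifluoromethyl member and a methyl group in the methyl member. Each reactant is an acetate ester of a cyanohydrin. C1 bears the cyano group, one hydrogen and the ester oxygen O8, and it is bonded to C5. O8 links to the acyl carbon C7, which carries its own methyl group and the carbonyl oxygen O3. C5 holds H5, the hydrogen that moves.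

The bond changes are common to both members: H5-O3 forms, H5-C5 breaks and C1-O8 breaks. C5-C1 rises to a double bond, O8-C7 rises to a double bond, and C7-O3 drops to a single bond. Note to self: at the transition state, the reacting atoms C1, C5, H5, O3, C7 and O8 form a ring of six atoms.

The changed group sits directly on C5, an atom that loses its bond to H5. Both members give acetic acid. The other product is a cis alkene with the cyano group on C1 and the varied group on C5.

No lower barrier is named where the two lie within 1.0 kcal/mol; the barriers are given in electronic energy, all of them at B3LYP-D3(BJ)/def2-SVP; the geometries come from the gas phase for both media; both members' barriers are counted from the reactant at its lowest located minimum.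

The trifluoromethyl member's barrier stands at 46.6 kcal/mol and the methyl member's at 47.5 kcal/mol in the gas phase; the gap, 0.9 kcal/mol, is too close to call.

In a conductor-like polarizable continuum model of acetonitrile, the trifluoromethyl member has a barrier of 46.6 kcal/mol and the methyl member one of 47.7 kcal/mol; the trifluoromethyl member's is the lower by 1.1 kcal/mol.

With the change of medium the trifluoromethyl member's barrier moves by 0.0 kcal/mol and the methyl member's by +0.2 kcal/mol; the methyl member's barrier less the trifluoromethyl member's makes a gap of +0.9 kcal/mol before the change and of +1.1 kcal/mol after, a move of 0.2 kcal/mol.

Among 195 counted pairs that 216 reactions of the class form, barriers move by 0.6 kcal/mol in the median, gaps by 0.6 kcal/mol, each taken without its sign; in eight of ten pairs the gap moves by 1.4 kcal/mol at most; of the 136 pairs whose gap is called in the gas phase, the order in the conductor-like model of acetonitrile is the same in 129, the reverse in none and too close to call in 7; this pair is among those counted.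

Where a further pair of the class comes in, what the gap is in the gas phase serves as the estimate in the conductor-like model of acetonitrile, and eight of ten stay within 1.4 kcal/mol of that; a barrier's own median move, 0.6 kcal/mol, does not exceed a gap's 0.6 kcal/mol; how true the continuum model is lies outside these numbers.

Here the gap moves by 0.2 kcal/mol, which is within the allowance of 1.4 kcal/mol; too close to call in the gas phase, the pair's order is called in the conductor-like model of acetonitrile: the trifluoromethyl member has the lower barrier.

How often such an estimate holds was counted on some computed cases of the class; for further cases it may hold less often.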